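Note to self, read the groups off the drawing: `COC(=O)[C@@:4]12C[C@@](C)(F)[C@@H:9]([CH:1]=[CH:5]1)[O:2][C:6]2=O>>COC(=O)[C:4]1=[CH:5][CH:1]=[CH:9][C@](C)(F)C1.O=[C:6]=[O:2]`. As drawn, from left to right, this step is a retro-Diels-Alder loss of carbon dioxide from the bicyclic adduct of a 2-pyrone and an alkene. C4 is a quaternary bridgehead: it carries the methyl ester group and is bonded to the lactone carbonyl carbon C6, to the alkene carbon C5 and to a ring methylene. C9, the other bridgehead, carries one hydrogen and is bonded to the lactone oxygen O2, to the alkene carbon C1 and to the ring carbon that holds a methyl group and a fluorine. Three bridges of two atoms each join the bridgeheads: C5 and C1 with their double bond, C6 and O2 as the lactone, and the saturated pair of the methylene and the fluorinated carbon. C6 also bears the carbonyl oxygen outside the ring. Two bonds break in this step, C4-C6 and C9-O2, and the lactone bridge leaves as carbon dioxide, in which O2-C6 rises to a double bond. C5-C1 drops to a single bond. In the six-membered carbocycle left behind, C4-C5 and C1-C9 are the new double bonds, with C4 bearing the ester group and C9 its hydrogen. Barriers from the reactant at its lowest located minimum, in electronic energy, in the gas phase, on geometries optimised at B3LYP-D3(BJ)/def2-SVP. At B3LYP-D3(BJ)/def2-SVP this step's barrier is 30.1 kcal/mol, at B3LYP-D3(BJ)/def2-TZVP 27.7 kcal/mol: a move by -2.4 kcal/mol. The 244 steps of its class computed alike show -2.4 kcal/mol in the median for that change, eight of ten between -3.0 kcal/mol and -1.9 kcal/mol: this step lies inside that span. A next step of this class computed alike: its barrier at B3LYP-D3(BJ)/def2-SVP plus the class's median, give or take 0.6 kcal/mol, is what to expect at B3LYP-D3(BJ)/def2-TZVP: it held in eight of ten or more of these steps. Taken as it is, this step's barrier at B3LYP-D3(BJ)/def2-SVP misses the one at B3LYP-D3(BJ)/def2-TZVP by 2.4 kcal/mol; the class's median added gives a sum of 27.7 kcal/mol, 0.0 kcal/mol away: within the allowance. The 244 steps counted include this step. With the geometries unchanged, a better level, ωB97M-V/def2-TZVP, gives this step a barrier of 36.9 kcal/mol.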